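I start with what sits on the reacting atoms. The reaction as drawn is `CC[N:6]=[N+:7]=[N-:5].c1coc(C[C:8]#[CH:3])n1>>CC[n:6]1[n:7][n:5][c:8](Cc2ncco2)[cH:3]1`. The azide carries an ethyl group on N6; N7 stands in the middle with a formal positive charge, and N5 is the bare end with a formal negative charge. On the alkyne, C3 is the end carbon and bears one hydrogen. C8 bears a methylene group, and that methylene links to the oxazole ring, at the ring carbon between its oxygen and its nitrogen. Two bonds form, N6-C3 and N5-C8, and they close a ring of five atoms with N7 in it.

As drawn, from left to right, this step is a 1,3-dipolar cycloaddition of an azide to an alkyne.

Anyone planning this coupling has two questions. How high is the pass between the two starting molecules and the ring? And is that height one number, or does it depend on the kind of energy quoted?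

For what comes next, energies are given in electronic energy at ωB97M-V/def2-TZVP//B3LYP-D3(BJ)/def2-SVP in the gas phase and a barrier is counted from the separated molecules, unless something else is named. The calculation finds a barrier of 18.9 kcal/mol above the separated molecules, in electronic energy at ωB97M-V/def2-TZVP//B3LYP-D3(BJ)/def2-SVP in the gas phase. That is the starting value for everything else.

Zero-point energy is the next term, and with it the pass comes to a barrier of 19.5 kcal/mol above the separated molecules, in electronic energy with zero-point energy at ωB97M-V/def2-TZVP//B3LYP-D3(BJ)/def2-SVP in the gas phase. At B3LYP-D3(BJ)/def2-SVP in the gas phase, electronic energy with zero-point energy in place of electronic energy moves the barrier, counted from the separated molecules, by 0.6 kcal/mol: the two values count as about the same.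

Enthalpy is next on the way, with a barrier of 19.2 kcal/mol above the separated molecules, in enthalpy at ωB97M-V/def2-TZVP//B3LYP-D3(BJ)/def2-SVP in the gas phase. At B3LYP-D3(BJ)/def2-SVP in the gas phase, enthalpy in place of electronic energy moves the barrier, counted from the separated molecules, by 0.3 kcal/mol: the two values count as about the same.

Now free energy, where the saddle point stands at a barrier of 31.1 kcal/mol above the separated molecules, in free energy (harmonic, 1 atm) at ωB97M-V/def2-TZVP//B3LYP-D3(BJ)/def2-SVP in the gas phase. At B3LYP-D3(BJ)/def2-SVP in the gas phase, free energy (harmonic, 1 atm) in place of electronic energy raises the barrier, counted from the separated molecules, by 12.2 kcal/mol.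

The low modes are the next choice, and their treatment leads to a barrier of 32.3 kcal/mol above the separated molecules, in free energy (low modes after Grimme, 1 atm) at ωB97M-V/def2-TZVP//B3LYP-D3(BJ)/def2-SVP in the gas phase.

A standard state is the reference concentration assigned to each species, the fixed amount per volume for dissolved molecules at which a free energy is quoted. With that reference, the harmonic treatment gives a barrier of 29.2 kcal/mol above the separated molecules, in free energy (harmonic, 1 M) at ωB97M-V/def2-TZVP//B3LYP-D3(BJ)/def2-SVP in the gas phase. The low-mode treatment, on the same reference, gives a barrier of 30.4 kcal/mol above the separated molecules, in free energy (low modes after Grimme, 1 M) at ωB97M-V/def2-TZVP//B3LYP-D3(BJ)/def2-SVP in the gas phase.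

Where does the step lead? In the ring product, N6 keeps the ethyl group, C3 keeps its hydrogen, and C8 keeps the methylene group. The step has a reaction energy that comes to -74.9 kcal/mol between the minima at the two ends of the path, in electronic energy at ωB97M-V/def2-TZVP//B3LYP-D3(BJ)/def2-SVP in the gas phase. The geometry level shows a reaction energy that comes to -74.0 kcal/mol between the minima at the two ends of the path, in electronic energy at B3LYP-D3(BJ)/def2-SVP in the gas phase.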